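`FC(F)(F)[C:7]1=[CH:4][C@@H:8](c2ccc(Br)cc2)[O:3]1`

You want the bonds to be made and broken among O3, C7, C4 and C8, and you read them off this step: `FC(F)(F)[C:7]1=[CH:4][C@@H:8](c2ccc(Br)cc2)[O:3]1>>FC(F)(F)[C:7](/[CH:4]=[CH:8]/c1ccc(Br)cc1)=[O:3]`. The step drawn here, read from left to right, is a four-electron ring opening of a 2H-oxete.

What do you have on the left? A four-membered ring of one oxygen and three carbons, with one carbon-carbon double bond inside it. And on the right? An open chain: a ketone with an alkene directly beside its carbonyl carbon.

Which bond is gone? O3-C8 breaks, and you will find no link between those two atoms on the product side. Which bond is new? Here you need care, for no pair of atoms gains a link that it lacked in the ring. What you get instead are changes of order between atoms that are joined on both sides. O3-C7 rises to a double bond, and that is the carbonyl. C4-C8 rises to a double bond, and that is the alkene. C7-C4 drops to a single bond.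

What sits at the reacting atoms? The trifluoromethyl group stands on C7, and the bromophenyl group stands on C8. C8 is a stereocentre in the ring, drawn with one configuration, and that stereocentre is gone on the right. What replaces it? C4-C8 is drawn E, with C7 and the bromophenyl group on opposite sides of the alkene.

Throughout this class one molecule becomes another; the geometries, the harmonic frequencies and the energies all come from one level, B3LYP-D3(BJ)/def2-SVP in the gas phase; a reaction energy here is the product side's energy less the reactant side's, taken between the reactant and the product, each at its lowest located minimum; 298.15 K, every species an ideal gas at 1 atm. A correction of -1.0 kcal/mol leads from this step's reaction energy of -33.3 kcal/mol in electronic energy to -34.3 kcal/mol in free energy. By itself the entropy term is -1.3 kcal/mol: no molecule is gained or lost, so little free motion is traded for vibration or back; beside the entropy term stands +0.3 kcal/mol of zero-point energy and thermal enthalpy. Class aside, over 14,077 computed steps in which one molecule becomes another, none larger than 26 non-hydrogen atoms, the median of the corrections is 0.0 kcal/mol and four in five fall between -1.7 kcal/mol and +2.8 kcal/mol; for any such step of a class not counted here the electronic reaction energy stands as the estimate; margin 2.8 kcal/mol. Narrowed to this class (319 counted steps) the median correction is -1.3 kcal/mol and four in five fall between -2.0 kcal/mol and -0.7 kcal/mol; this step's own correction lies inside that range. Knowing the class sharpens the estimate: take 1.3 kcal/mol off the electronic reaction energy of a further step to reach the one in free energy, margin 0.7 kcal/mol, as far as that range reaches from the median; a margin here is on the correction alone, not on the reaction energy's own accuracy. Worked on this step, the rule by the count of molecules keeps -33.3 kcal/mol; computed: -34.3 kcal/mol; 1.0 kcal/mol apart, inside the count's margin of 2.8 kcal/mol. By the class's median, -33.3 kcal/mol less 1.3 kcal/mol, the estimate for this step is -34.6 kcal/mol: a gap of 0.3 kcal/mol to the computed -34.3 kcal/mol, inside the class's margin of 0.7 kcal/mol; here the class's rule comes nearer.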